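Question: for the step `C[Si](C)(C)C[C@H:1]1O[CH2:9][CH:5]=[CH:7]1>>C[Si](C)(C)C[c:1]1o[cH:9][cH:5][cH:7]1.[H][H]`, which bonds are made and broken, and what barrier does the calculation give it?

The bond to be made is H1-H9, and the bonds to be broken are H1-C1 and C9-H9. The step drawn here, read from left to right, is a loss of dihydrogen from a five-membered ring (a 1,4-elimination across the ring).

The reactant `C[Si](C)(C)C[C@@H:1]1[CH:7]=[CH:5][CH2:9]O1` is a dihydrofuran: a ring of five atoms, four carbons and one oxygen, with one carbon-carbon double bond, C7-C5, as drawn. The oxygen is bonded to C1 and to C9, and these are the two carbons that lose a hydrogen. C1 is a stereocentre as drawn. It bears H1, the ring oxygen, C7 and a methylene group that carries a trimethylsilyl group. The silicon stands one carbon away from C1, and none of its bonds changes. C9 is a ring methylene carbon: it bears H9, a second hydrogen that stays in place, the ring oxygen and C5. C5 and C7 each bear one hydrogen and no other group. Both carbon-oxygen bonds of the ring stay in place as drawn.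

H1 and H9 start on separate carbons and leave as one molecule, dihydrogen, `[H][H]`. The organic product `C[Si](C)(C)C[c:1]1[cH:7][cH:5][cH:9]o1` is a furan: in its ring, C1-C7 and C5-C9 are the new double bonds and C7-C5 is a single bond. C1 now bears the trimethylsilyl-carrying methylene group and no hydrogen, and it is no stereocentre; C9 bears one hydrogen.

Geometries from B3LYP-D3(BJ)/def2-SVP; on them electronic energies in the gas phase, barriers from the reactant at its lowest located minimum. This step's barrier reads 48.5 kcal/mol at B3LYP-D3(BJ)/def2-SVP and 49.8 kcal/mol at B3LYP-D3(BJ)/def2-TZVP, a move by +1.3 kcal/mol. Among the 149 steps of its class computed alike the median move is +0.9 kcal/mol; between +0.3 kcal/mol and +1.7 kcal/mol lie eight of ten: this step lies inside that span. In eight of ten or more of these steps the class's median, added to the barrier at B3LYP-D3(BJ)/def2-SVP, gave the barrier at B3LYP-D3(BJ)/def2-TZVP to within 0.8 kcal/mol: on a next step of the class computed alike allow for that much. This step's own sum, 49.4 kcal/mol, misses its barrier at B3LYP-D3(BJ)/def2-TZVP by 0.4 kcal/mol: within the allowance.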